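Picture yourself in the forecaster's seat. What was on the desk? The two drawn structures, `[CH2:1]=[C:3](/[CH:2]=[CH:4]\[CH3:6])c1ccccc1Cl` and `C=C/C=C(\C)c1ccccc1Cl`, the list of bonds that change, and the method to be used. What was missing? Every number of the calculation. Keep that in mind while we walk through the case.

Read the reactant with me. C1 is a terminal methylene carbon, doubly bonded to C3, and C3 carries the chlorophenyl ring. C3 is singly bonded to C2, C2 is doubly bonded to C4, and C4 carries the methyl carbon C6, which bears H6. In the product the former H6 stands on C1, which has become a methyl carbon, and C6 has become a terminal methylene carbon. So H6-C6 breaks and H6-C1 forms. Along the chain, C3-C1 drops to a single bond and C2-C3 rises to a double bond. Next to them, C4-C2 drops to a single bond and C6-C4 rises to a double bond. The labelled reaction is `Clc1ccccc1[C:3](=[CH2:1])/[CH:2]=[CH:4]\[CH3:6]>>Clc1ccccc1/[C:3]([CH3:1])=[CH:2]/[CH:4]=[CH2:6]`.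

How did the reasoning go from there? The forecaster reasoned that the cis placement of C6 and C3 across the internal double bond would let C6 and C1 come within reach of one another. It pictured H6 passing from one end carbon to the other in a cyclic array while the double bonds slide over by one position. The migrating hydrogen was expected to sit roughly midway between the two end carbons, with both partial bonds stretched to a similar degree. The forecaster thought the step should release some energy, and that this should leave the breaking bond slightly shorter than the forming one. The transition state was expected to be central. On the barrier, the forecaster argued that the open chain would have to tuck its methyl group inward at a cost before the hydrogen could move. It reasoned that the aryl group on C3 should stabilise the delocalised transition state somewhat, and that the cis methyl group should already help with the needed arrangement.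

Now to the optimised saddle point. Where does the hydrogen sit on the side of its new partner? The structure has H6-C1 measuring 1.44 Å at the transition state. On this forming bond, the forecast of 1.45 Å for H6-C1 is 0.01 Å longer than the calculated value and counts as a hit. And the bond that is being given up? The same structure shows H6-C6 measuring 1.43 Å. The forecast of 1.40 Å for H6-C6 is 0.03 Å shorter than the calculated value and counts as a hit.

Lengths are one way of asking how far a bond has come; bond orders are another. A word on terms: by bond order is meant the Wiberg bond order in the IAO basis, by charge the IAO charge, at B3LYP-D3(BJ)/def2-SVP. For the forming bond, H6-C1 has made 48% of its change in bond order at the transition state, and for the breaking one, H6-C6 has made 51% of its change in bond order. That brings you to the place of the saddle point on the path: the blind forecast that the transition state would be central holds: this is a central transition state.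

What remains? The height of the climb. You need the convention before the number: the level is ωB97M-V/def2-TZVP//B3LYP-D3(BJ)/def2-SVP in the gas phase and the energies are given in electronic energy, unless something else is named; a barrier is counted from the minimum at the reactant end of the path. For this hydrogen shift the calculation arrives at a barrier in electronic energy above the minimum at the reactant end of the path at ωB97M-V/def2-TZVP//B3LYP-D3(BJ)/def2-SVP in the gas phase that comes to 36.0 kcal/mol. Set against that number, the blind forecast of 33.0 kcal/mol for the barrier in electronic energy above the minimum at the reactant end of the path at ωB97M-V/def2-TZVP//B3LYP-D3(BJ)/def2-SVP in the gas phase lies 3.0 kcal/mol under the calculated value.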